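`[H]/N=C1/[CH-:5][C@H:9](N)[N+:7]1=C`

The bonds to watch are C9-N7 and C5-C9, in the reaction `[H]/N=C1/[CH-:5][C@H:9](N)[N+:7]1=C>>[H]/N=C(/[CH:5]=[CH:9]/N)[N:7]=C`. The steps classed with this one are steps that start from one molecule, taken from a public data set and computed anew; they share one pattern of bonds with it: a carbon-nitrogen bond breaks and a carbon-carbon single bond becomes a double bond. Membership goes by the changing bonds and by which of them share an atom, not by what else the molecule bears; the largest member has 10 non-hydrogen atoms. The reactant is a four-membered ring built from C5, C9, N7 and one unlabelled carbon. That unlabelled carbon lies between C5 and N7 and has a double bond to an imine nitrogen outside the ring, which carries one hydrogen. C5 is a ring carbon with one hydrogen and the formal negative charge. C9 is a saturated ring carbon, drawn as a stereocentre, with one hydrogen and an amino group. N7 has the formal positive charge and, besides its two ring bonds, holds a double bond to a methylene group outside the ring. The two formal charges cancel, and the molecule is neutral overall. In the step, C9-N7 breaks and the ring opens to an open chain with no formal charges. C5-C9 rises to a double bond, drawn trans, and C5 and C9 each bear one hydrogen on it, with the amino group on C9, which is no longer a stereocentre. N7 now has two neighbours, the former ring carbon and the methylene group. In this class one molecule passes through the saddle point; its barriers here are measured from the minimum at the reactant end of the path, at B3LYP-D3(BJ)/def2-SVP, on that level's own geometries and harmonic frequencies, the gas ideal at 1 atm, 298.15 K. To reach a free energy of activation the electronic barrier is corrected for zero-point energy, for thermal enthalpy and, through minus the temperature times its change, for entropy. This step's barrier: 2.0 kcal/mol in electronic energy, 1.6 kcal/mol in free energy; the correction is -0.4 kcal/mol. 74 steps of the class are counted: their median correction is -1.0 kcal/mol, and four of five run from -1.6 kcal/mol to -0.5 kcal/mol; this step's correction lies over that range. A margin of 0.6 kcal/mol around the electronic barrier less 1.0 kcal/mol took in at least four in five of these steps: keep it for a further step. Applied here the rule yields 1.0 kcal/mol, the calculation 1.6 kcal/mol; that leaves 0.6 kcal/mol, which is inside the margin; the margin is the greater distance from the median to an end of the range, so a step past the end nearer the median may still fall inside it.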